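The question is which bonds change in `C[C:10](=[CH:4][CH-:8][N+:7](c1ccc(Br)cc1)=[CH2:9])[CH3:3]>>C[C:10](/[CH:4]=[CH:8]\[N:7](c1ccc(Br)cc1)[CH3:9])=[CH2:3]` and what barrier this step has in two calculations. In the reactant `[CH2:9]=[N+:7]([CH-:8][CH:4]=[C:10](C)[CH3:3])c1ccc(Br)cc1`, N7 carries a formal positive charge and a para-bromophenyl group; it is joined to the methylene carbon C9 by a double bond and to C8 by a single bond. C8 carries the formal negative charge and one hydrogen. Next to C8 stands C4, double-bonded to C10, and C10 bears two methyl groups, one of which is C3 with its hydrogen H3. The step drawn here, read from left to right, is a [1,6] shift of hydrogen from a methyl group, cis to the dipole on the far carbon of the vinyl group, to the methylene end of a vinyl azomethine ylide, giving an N-methyl-1-aminodiene. The H3-C3 bond breaks and the H3-C9 bond forms. C3-C10 rises to a double bond, and C10-C4 drops to a single bond. C4-C8 rises to a double bond, and N7-C9 drops to a single bond. New in the product `[CH2:3]=[C:10](C)/[CH:4]=[CH:8]\[N:7]([CH3:9])c1ccc(Br)cc1` are the methyl group C9 on the uncharged N7, the methylene end C3 on C10, and the cis arrangement of C10 and N7 across C4-C8. The geometries come from B3LYP-D3(BJ)/def2-SVP; the barriers, electronic energies in the gas phase, count from the reactant at its lowest located minimum. 5.5 kcal/mol at B3LYP/def2-SVP, 4.1 kcal/mol at B3LYP-D3(BJ)/def2-SVP: this step's barrier moves by -1.4 kcal/mol between the two. The median move among 127 steps of its class computed alike is -1.5 kcal/mol; eight of ten are found in the span from -2.2 kcal/mol to -0.2 kcal/mol: this step lies inside that span. What carries over to a next step computed alike is the barrier at B3LYP/def2-SVP plus the class's median, with an allowance of 1.3 kcal/mol, as an estimate of the barrier at B3LYP-D3(BJ)/def2-SVP: it held in eight of ten or more of these steps. Before anything is added, this step's two barriers stand 1.4 kcal/mol apart; counting the median in, the sum is 4.0 kcal/mol, the distance 0.1 kcal/mol: within the allowance. The 127 steps counted include this step.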